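Which bonds have to be made and broken can be read from the labelled reaction `C[C:4](=[CH:9][CH-:7][N+:6](CC#N)=[CH2:1])[CH3:3]>>C[C:4](/[CH:9]=[CH:7]\[N:6](CC#N)[CH3:1])=[CH2:3]`. As drawn, from left to right, this step is a [1,6] shift of hydrogen from a methyl group, cis to the dipole on the far carbon of the vinyl group, to the methylene end of a vinyl azomethine ylide, giving an N-methyl-1-aminodiene. The bond to be made is H3-C1 and the bond to be broken is H3-C3: H3 leaves C3 and passes to C1. The reactant is an overall neutral molecule with two formal charges, positive on N6 and negative on C7. N6 has three carbon neighbours: C1, a methylene carbon joined to it by a double bond; C7, which bears one hydrogen; and the methylene carbon of a cyanomethyl group. C7 is bonded to C9, and C9 is double-bonded to C4, which bears two methyl groups, one of them C3. The product is an aminodiene with no formal charges, and N6 has three single bonds. N6-C1 drops to a single bond, and C1 becomes a methyl group on N6. C3-C4 rises to a double bond, which makes C3 a terminal methylene group. C4-C9 drops to a single bond, and C9-C7 rises to a double bond. The drawing places C4 and N6 cis across C9-C7. All energies are electronic energies in the gas phase; one set of geometries, optimised at B3LYP-D3(BJ)/def2-SVP, serves both levels; each reaction energy is taken between the reactant and the product, each at its lowest located minimum. For this step the calculation gives a reaction energy of -22.4 kcal/mol at B3LYP-D3(BJ)/def2-SVP and of -27.8 kcal/mol at ωB97M-V/def2-TZVP: a shift of -5.4 kcal/mol. For this class (127 counted steps), the shift has a median of -4.5 kcal/mol, eight of ten from -5.7 kcal/mol to -3.3 kcal/mol; this step, one of those counted, lies inside that span. As to a further step of the class, the reaction energy at ωB97M-V/def2-TZVP is estimated as the one at B3LYP-D3(BJ)/def2-SVP less 4.5 kcal/mol, give or take 1.2 kcal/mol (how far that span reaches from its median); what the margin covers is the shift's spread among the counted steps, not the error of either level. This step by the rule: -22.4 kcal/mol less 4.5 kcal/mol comes to -26.9 kcal/mol, against -27.8 kcal/mol at ωB97M-V/def2-TZVP, a gap of 0.9 kcal/mol, inside the margin; without the median shift the two values lie 5.4 kcal/mol apart.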